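Notes to self on a carbon shift, structures first. The reactant is `C/[C:5]([C:9](=O)[CH2:4]N)=[CH:1]\N`. C5 carries a methyl group and is doubly bonded to C1, and C1 carries an amino group and one hydrogen. C5 is also singly bonded to the carbonyl carbon C9. On the other side of C9 sits C4, a methylene carbon that carries its own amino group. The chain of reacting atoms therefore runs C4, C9, C5, C1, with an amino group on each end carbon.

The product is `C[C:5](=[C:9]=O)[CH:1](N)[CH2:4]N`. Here C4 is attached to C1, and C9 keeps only C5 and its oxygen as neighbours. Reading the two drawings against each other gives the list of changes. C4-C1 forms. C4-C9 breaks. C9-C5 rises to a double bond. C5-C1 drops to a single bond. So the aminomethyl group moves from the carbonyl carbon to the amino-bearing end of the alkene, and the four labelled carbons close a ring of four atoms at the transition state.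

Questions to carry along. How high is the barrier? Where on the path does the transition state lie? How far apart are C4 and C1 near the start of the bond changes, and how long is C4-C9 there? What do the same two distances look like near the end?

Conventions, stated one time: the level is B3LYP-D3(BJ)/def2-SVP in the gas phase and the energies are given in electronic energy, unless something else is named; a barrier is counted from the minimum at the reactant end of the path; bond orders are Wiberg bond orders in the IAO basis.

Start at the reactant end and look at the migrating carbon C4 and its two partners. In the calculation, 5% into the stretch of the path in which the bonds change, the electronic energy at B3LYP-D3(BJ)/def2-SVP in the gas phase stands at 45.4 kcal/mol above the minimum at the reactant end of the path; C4-C1 is 2.42 Å long (bond order 0.02), C4-C9 is 1.71 Å long (0.86).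

Next thing to find is the top. On its position, the transition state comes at 45% of the stretch of the path in which the bonds change. At that spot the two distances from C4 are the thing to note down: 45% into the stretch of the path in which the bonds change, the electronic energy at B3LYP-D3(BJ)/def2-SVP in the gas phase stands at 71.3 kcal/mol above the minimum at the reactant end of the path; C4-C1 is 2.19 Å long (bond order 0.36), C4-C9 is 2.11 Å long (0.38). On the character of this saddle point, judged by how far the bond changes have come, the transition state is central. For the profile overall, the path runs in one stage.

Two markers for the migrating carbon's bonds belong here as well. C4-C9 is half changed at 39% of the stretch of the path in which the bonds change. C4-C1 is half changed at 54% of that stretch.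

Now the height itself. The path's own top corresponds to a 71.3 kcal/mol barrier in electronic energy above the minimum at the reactant end of the path at B3LYP-D3(BJ)/def2-SVP in the gas phase. A single-point energy on the same geometries yields a 73.5 kcal/mol barrier in electronic energy above the minimum at the reactant end of the path at ωB97M-V/def2-TZVP//B3LYP-D3(BJ)/def2-SVP in the gas phase.

Last stop is the product end, again with the eye on C4, its new partner C1 and its old partner C9. Computed there, 96% into the stretch of the path in which the bonds change, the electronic energy at B3LYP-D3(BJ)/def2-SVP in the gas phase stands at 39.0 kcal/mol above the minimum at the reactant end of the path; C4-C1 is 1.75 Å long (bond order 0.88), C4-C9 is 2.48 Å long (0.02).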